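Start with the atoms that react in `CCC[C:1]#[N+:3][S-:7].C[C:9](CC#N)=[CH2:8]>>CCC[C:1]1=[N:3][S:7][C@@:9](C)(CC#N)[CH2:8]1`. C1 carries a propyl chain and a triple bond to N3. N3 bears a formal positive charge and holds S7, which bears a formal negative charge. In the other molecule, C9 carries a methyl group and a cyanomethyl group, and its double bond runs to C8, a methylene end.

Which bonds must change? Two bonds form, C1-C8 and S7-C9. C8-C9 drops to a single bond, and C1-N3, triple on the left of the drawing, stands double on the right. The product `CCCC1=NS[C@@](C)(CC#N)C1` holds a five-membered ring. One ring carbon bears the propyl chain, and another bears both the methyl and the cyanomethyl groups.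

What kind of step is this? The step drawn here, read from left to right, is a 1,3-dipolar cycloaddition of a nitrile sulfide to an alkene.

What, then, is its barrier? One saddle point can be quoted as several numbers, and each of them needs its conditions stated. Which energy is the reference here, how far does the number move when the level changes on fixed structures, and how far does it move when a continuum surrounds the molecules?

Take the reference. Here, energies are given in electronic energy at ωB97M-V/def2-TZVP//B3LYP-D3(BJ)/def2-SVP in the gas phase, unless something else is named, and a barrier is counted from the separated molecules. The calculation assigns this saddle point a 9.0 kcal/mol barrier in electronic energy above the separated molecules at ωB97M-V/def2-TZVP//B3LYP-D3(BJ)/def2-SVP in the gas phase.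

Now keep the structures and change only the method used for the energy. What does each level give? Keeping the structures of the saddle point and of the minima on both sides as B3LYP-D3(BJ)/def2-SVP gave them, the barrier in electronic energy above the separated molecules in the gas phase is 3.0 kcal/mol at B3LYP-D3(BJ)/def2-SVP, 4.1 kcal/mol at B3LYP-D3(BJ)/6-31G(d), 5.8 kcal/mol at PBE0-D3(BJ)/def2-TZVP, 9.9 kcal/mol at ωB97X-D/6-311+G(d,p) and 9.0 kcal/mol at ωB97M-V/def2-TZVP.

How far does each level stand from the one that produced the geometries? Start with one pairing: in electronic energy in the gas phase, the change from B3LYP-D3(BJ)/def2-SVP to B3LYP-D3(BJ)/6-31G(d)//B3LYP-D3(BJ)/def2-SVP raises the barrier, counted from the separated molecules, by 1.1 kcal/mol. For a second pairing, in electronic energy in the gas phase, the change from B3LYP-D3(BJ)/def2-SVP to PBE0-D3(BJ)/def2-TZVP//B3LYP-D3(BJ)/def2-SVP raises the barrier, counted from the separated molecules, by 2.8 kcal/mol. For a third pairing, in electronic energy in the gas phase, the change from B3LYP-D3(BJ)/def2-SVP to ωB97X-D/6-311+G(d,p)//B3LYP-D3(BJ)/def2-SVP raises the barrier, counted from the separated molecules, by 6.9 kcal/mol.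

Every number so far belongs to isolated molecules. What does a surrounding continuum do to the barrier? Two solvents and two continuum models are at hand. One solvent comes first: going from the gas phase to a conductor-like polarizable continuum model of acetonitrile at B3LYP-D3(BJ)/def2-SVP, in electronic energy, raises the barrier, counted from the separated molecules, by 4.1 kcal/mol. Under the other model of that solvent, going from the gas phase to the SMD (solvation model based on density) continuum model of acetonitrile at B3LYP-D3(BJ)/def2-SVP, in electronic energy, raises the barrier, counted from the separated molecules, by 4.6 kcal/mol. The second solvent comes next: going from the gas phase to a conductor-like polarizable continuum model of toluene at B3LYP-D3(BJ)/def2-SVP, in electronic energy, raises the barrier, counted from the separated molecules, by 2.2 kcal/mol. Its other model completes the set: going from the gas phase to the SMD (solvation model based on density) continuum model of toluene at B3LYP-D3(BJ)/def2-SVP, in electronic energy, raises the barrier, counted from the separated molecules, by 3.4 kcal/mol.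

Where does the step lead, once C1-C8 and S7-C9 stand in the ring? The step ends with a reaction energy in electronic energy between the minima at the two ends of the path at B3LYP-D3(BJ)/def2-SVP in the gas phase that comes to -30.8 kcal/mol. The path closes with a reaction energy in electronic energy between the minima at the two ends of the path at ωB97M-V/def2-TZVP//B3LYP-D3(BJ)/def2-SVP in the gas phase that comes to -38.9 kcal/mol.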